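Read as drawn, `C[Si](C)(C)[C:1]1=[C:8](C(F)(F)F)[N:9](C)[C:2](=[O:7])[C:3]1=O>>C[Si](C)(C)[C:1](=[C:3]=O)/[C:8](C(F)(F)F)=[N:9]/C.[C-:2]#[O+:7]` places a trimethylsilyl group on C1, a trifluoromethyl group on C8 and a methyl group on N9, while C2 carries the carbonyl oxygen O7 and C3 carries a carbonyl oxygen of its own.

As drawn, from left to right, this step is a loss of carbon monoxide from a pyrrole-2,3-dione to an imidoylketene.

The reactant is a five-membered ring of four carbons and one nitrogen. C1 is joined to C8 by the ring's carbon-carbon double bond, C8 to N9, N9 to the carbonyl carbon C2, C2 to the carbonyl carbon C3, and C3 back to C1. The two carbonyl groups are neighbours, and N9 is the nitrogen of an amide unit with C2.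

Two ring bonds break, N9-C2 and C2-C3. Both belong to C2, so this one carbon departs with O7 as carbon monoxide and the ring opens to a chain. C2-O7, a double bond in the reactant, is drawn as a triple bond in the carbon monoxide, with a formal negative charge on C2 and a formal positive charge on O7. In the chain, N9-C8 rises to a double bond, which gives the new carbon-nitrogen double bond. C3-C1 rises to a double bond, and C3 now stands between C1 and its oxygen with a double bond to each. C1-C8 drops to a single bond.

One level throughout, B3LYP-D3(BJ)/def2-SVP, gas phase, geometries and harmonic frequencies included; in this class one molecule passes through the saddle point; each barrier is taken from the reactant at its lowest located minimum. At absolute zero the vibrations still hold energy, the zero-point energy; its change up to the saddle point corrects the electronic barrier. This step's barrier is 45.8 kcal/mol in electronic energy and 42.5 kcal/mol with zero-point energy: a correction of -3.3 kcal/mol. 220 steps counted for the class: a median correction of -3.5 kcal/mol, four in five between -3.7 kcal/mol and -3.2 kcal/mol; this step's correction lies inside that range. An estimate for a further step of the class: its electronic barrier with 3.5 kcal/mol taken off, give or take 0.3 kcal/mol; at least four counted steps in five bear that out. 45.8 kcal/mol less 3.5 kcal/mol leaves 42.3 kcal/mol; computed: 42.5 kcal/mol; the gap, 0.2 kcal/mol, lies inside the margin.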